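`C=C[N@H+:4]([O-:6])[CH2:2]C`

Bonds to account for: C2-O6 and C2-N4, in `C=C[N@H+:4]([O-:6])[CH2:2]C>>C=C[NH:4][O:6][CH2:2]C`. The steps classed with this one are steps that start from one molecule, taken from a public data set and computed anew; they share one pattern of bonds with it: a carbon-oxygen bond forms and a carbon-nitrogen bond breaks. For the class it counts which bonds change and which of them share an atom, nothing else in the molecule; no member has more than 10 non-hydrogen atoms.

Start with the reactant. It is one overall neutral molecule that carries two formal charges: N4 is positive and O6 is negative, and the two atoms are bonded to each other. N4 has four substituents: a vinyl group, one hydrogen, O6 and C2. The drawing gives N4 a defined configuration. O6 is bonded to N4 alone. C2 is a methylene carbon; with its methyl group it makes up an ethyl group, and its one link to the rest of the molecule is the bond to N4. C2, N4 and O6 make a chain of three atoms with C2 at one end and O6 at the other, and these two ends are the pair that has to become bonded. In the same step C2-N4 breaks and C2-O6 forms, with the ethyl group changing its attachment from nitrogen to oxygen. In the product, the new bond is C2-O6: O6 now bears C2 and N4, N4 now bears the vinyl group, its hydrogen and O6, and neither atom has a formal charge.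

Measured from the minimum at the reactant end of the path, the two barriers share one level, B3LYP-D3(BJ)/def2-SVP in the gas phase, which also gave geometries and harmonic frequencies; in this class one molecule passes through the saddle point. Zero-point energy is what a molecule's vibrations keep at absolute zero; a barrier takes in its change from starting point to saddle point. This step has an electronic barrier of 54.1 kcal/mol; with zero-point energy it stands at 51.6 kcal/mol: a correction of -2.5 kcal/mol. The class is counted over 137 steps: their median correction is -2.1 kcal/mol, and four in five of them fall between -2.7 kcal/mol and -0.9 kcal/mol; the step told here lies inside that range. For a further step of the class: its electronic barrier less 2.1 kcal/mol, margin 1.2 kcal/mol: enough in at least four of five counted steps. Here: 52.0 kcal/mol with the median correction, 51.6 kcal/mol by the calculation: 0.4 kcal/mol apart, inside the margin.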